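The step as drawn is `CC[N+:5](=[CH2:9])[C-:1](C#N)[C:4](CC(C)C)=[O:3]>>CC[N:5]1[CH2:9][O:3][C:4](CC(C)C)=[C:1]1C#N`, and the groups around the reacting atoms are the place to begin. N5 carries an ethyl group and a positive formal charge, and it is double-bonded to C9, a methylene end. Its neighbour C1 carries the negative formal charge and a cyano group. C1 is also bonded to C4, a carbonyl carbon with an isobutyl chain, and O3 is the carbonyl oxygen.

Reading across to the product, the one new bond is C9-O3, and it closes a five-membered ring made of N5, C9, O3, C4 and C1. N5-C9 drops to a single bond, C4-O3 drops to a single bond, and C1-C4 rises to a double bond. The cyano group stays on C1, the ethyl group stays on N5, and the product carries no formal charges. The step drawn here, read from left to right, is a ring closure of an acyl azomethine ylide to a 4-oxazoline.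

The saddle point and the minima on both sides were optimised at B3LYP-D3(BJ)/def2-SVP. Two further levels, ωB97X-D/def2-SVP and ωB97X-D/6-311+G(d,p), are single points on those geometries. How high is the barrier to this ring closure, and what does each level make of the same saddle point? For the energies, unless something else is named, barriers are counted from the reactant at its lowest located minimum and given in electronic energy, in the gas phase, at B3LYP-D3(BJ)/def2-SVP.

The calculation finds an 8.8 kcal/mol barrier above the reactant at its lowest located minimum, in electronic energy at B3LYP-D3(BJ)/def2-SVP in the gas phase. Next comes a 7.7 kcal/mol barrier above the reactant at its lowest located minimum, in electronic energy at ωB97X-D/def2-SVP//B3LYP-D3(BJ)/def2-SVP in the gas phase. The remaining single point brings a 7.6 kcal/mol barrier above the reactant at its lowest located minimum, in electronic energy at ωB97X-D/6-311+G(d,p)//B3LYP-D3(BJ)/def2-SVP in the gas phase.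

Now the energy of the whole step, from the open-chain reactant to the ring. The geometry's own level has a reaction energy that comes to -3.2 kcal/mol between the reactant and the product, each at its lowest located minimum, in electronic energy at B3LYP-D3(BJ)/def2-SVP in the gas phase. The single points on the same minima come out with a reaction energy that comes to -8.7 kcal/mol between the reactant and the product, each at its lowest located minimum, in electronic energy at ωB97X-D/def2-SVP//B3LYP-D3(BJ)/def2-SVP in the gas phase. The last of the three has a reaction energy that comes to -7.6 kcal/mol between the reactant and the product, each at its lowest located minimum, in electronic energy at ωB97X-D/6-311+G(d,p)//B3LYP-D3(BJ)/def2-SVP in the gas phase.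

How far does each single point stand from the barrier at the level of the geometry? Taking the levels in the same order, from B3LYP-D3(BJ)/def2-SVP to ωB97X-D/def2-SVP//B3LYP-D3(BJ)/def2-SVP the barrier, counted from the reactant at its lowest located minimum, falls by 1.1 kcal/mol; both barriers are in electronic energy in the gas phase. For the remaining level, from B3LYP-D3(BJ)/def2-SVP to ωB97X-D/6-311+G(d,p)//B3LYP-D3(BJ)/def2-SVP the barrier, counted from the reactant at its lowest located minimum, falls by 1.2 kcal/mol; both barriers are in electronic energy in the gas phase.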